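The forecaster could see the two structures, the bonds that change, the level and the medium. It could see no number of the calculation. I start where it started, with the step as drawn: `[Cl:1][C:9][Cl:5].COC(OC)[C:7]#[C:8]c1ccccc1>>COC(OC)[C:7]1=[C:8](c2ccccc2)[C@:9]1([Cl:1])[Cl:5]`.

The step drawn here, read from left to right, is an addition of a singlet carbene to an alkyne (a cyclopropene forms).

Partner A is `[Cl:1][C:9][Cl:5]`, which bears Cl1, Cl5 and C9, and partner B is `COC([C:7]#[C:8]c1ccccc1)OC`, which bears C7 and C8.

I read the drawing before anything else. C9 carries Cl1 and Cl5 and nothing more. C7 and C8 are the two ends of the triple bond. C7 bears the carbon with the two methoxy groups. C8 bears the phenyl ring. Two bonds must form, C9-C7 and C9-C8. No bond is drawn as breaking. The product has a three-membered ring, and the old triple bond is drawn there as a double bond. That much is certain from the structures alone.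

Now I follow the forecaster. It reasoned that the carbene would act as a potent electrophile. It pictured the empty p orbital on C9 reaching into the pi system. It expected positive charge to build in the alkyne during the approach. That charge should sit best on the carbon not yet bonded to C9. The phenyl ring at C8 should delocalize such a charge. The acetal group at C7 should withdraw inductively and offer no conjugative help. The forecaster concluded that C9 would lean toward C7. So C9-C7 should be the shorter forming bond at the saddle point, and C9-C8 should stay the longer one.

Then the height. The forecaster reasoned that an alkyne would be a weaker nucleophile than an alkene and that a real barrier would remain. Last, the look of the saddle point. The forecaster reasoned that a highly exothermic step should reach its saddle point early. It pictured long forming bonds at that point.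

I turn to the calculation now, one question at a time. Barriers are counted from the complex of the two partners; unless something else is named they are given in electronic energy, in the gas phase, at ωB97M-V/def2-TZVP//B3LYP-D3(BJ)/def2-SVP.

What does the crossing cost? The calculation gives a 5.4 kcal/mol barrier in electronic energy above the complex of the two partners at ωB97M-V/def2-TZVP//B3LYP-D3(BJ)/def2-SVP in the gas phase. The blind forecast of 7.0 kcal/mol for the barrier in electronic energy above the complex of the two partners at ωB97M-V/def2-TZVP//B3LYP-D3(BJ)/def2-SVP in the gas phase lies 1.6 kcal/mol over the calculated value and counts as a hit.

Where does the step end? For the whole step I write down a reaction energy in electronic energy between the minima at the two ends of the path at ωB97M-V/def2-TZVP//B3LYP-D3(BJ)/def2-SVP in the gas phase that comes to -67.4 kcal/mol.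

Next I go to the saddle point itself. It carries a single imaginary frequency of 194i cm-1, and the path runs in one stage.

I want the geometry next, one bond at a time. I begin on the side of the methoxy groups. The optimised structure has C9-C7 at 2.59 Å at the transition state. The forecast of 2.20 Å for C9-C7 is 0.39 Å shorter than the calculated value.

Then the side of the phenyl ring. At the transition state I find C9-C8 at 2.27 Å. The forecast of 2.60 Å for C9-C8 is 0.33 Å longer than the calculated value.

I put the two side by side: C9-C7 at the transition state, 2.59 Å, is longer than C9-C8, 2.27 Å. The blind forecast that C9-C7 would be the shorter of the two forming bonds does not hold. For scale I set the finished ring beside them, with C9-C7 at 1.45 Å at the product end of the path and C9-C8 at 1.46 Å.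

How does the motion across the saddle divide? Of the stretching of the two forming bonds in the imaginary mode, C9-C8 makes up 78%.

Now the cost of shape. What does each partner pay to reach this geometry? The electronic distortion energy of partner B at B3LYP-D3(BJ)/def2-SVP in the gas phase, 3.6 kcal/mol, is larger than that of partner A, 0.3 kcal/mol. Once distorted, the two meet with an electronic interaction energy of -8.3 kcal/mol between the two distorted partners at the transition state at B3LYP-D3(BJ)/def2-SVP in the gas phase.

Which orbital pair lies closest? I check both directions. The gap from the HOMO of partner B to the LUMO of partner A at B3LYP-D3(BJ)/def2-SVP, 3.1 eV, is smaller than the gap from the HOMO of partner A to the LUMO of partner B at B3LYP-D3(BJ)/def2-SVP, 6.0 eV. The pair in question consists of the HOMO of partner B at -6.5 eV at B3LYP-D3(BJ)/def2-SVP and the LUMO of partner A at -3.4 eV at B3LYP-D3(BJ)/def2-SVP.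

One question remains: how far has the bonding changed at the saddle? I fix the measure for that. Bond orders are Wiberg bond orders in the IAO basis, at B3LYP-D3(BJ)/def2-SVP.

I start with the new bonds. The bond order of C9-C7 at the transition state, 0.20, and that of C9-C8, 0.23, are about the same. The old multiple bond comes next, and the calculation assigns it a bond order of 2.48 for C7-C8 at the transition state. On the carbene side I note a bond order of 1.20 for Cl1-C9 and a bond order of 1.21 for C9-Cl5.

I return to the new bonds for their progress. C9-C7 stands at 19% of its change in bond order, and C9-C8 stands at 22% of its change in bond order. At the transition state, C9-C8 and C9-C7 are about equally far along, with a synchronicity of 0.91 at the transition state. On average the two forming bonds stand at 20% of their change in bond order at the transition state. The blind forecast that the transition state would be early holds: this is an early transition state.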